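Seeing the two structures, the forecaster thought at once of a three-atom unit adding across a triple bond. The drawn reaction is `COC(=O)[C:2](C#N)=[N+:9]=[N-:7].Br[C:1]#[CH:5]>>COC(=O)[C@@:2]1(C#N)[N:9]=[N:7][C:1](Br)=[CH:5]1`. To fix the names: partner A is `COC(=O)[C:2](C#N)=[N+:9]=[N-:7]`, which bears C2, N7 and N9, and partner B is `[CH:5]#[C:1]Br`, which bears C1 and C5. C2 carries the ester group and the cyano group, and C1 carries the bromine while C5 has only a hydrogen. Two new bonds are needed, C2-C5 forms and N7-C1 forms, and the product is a five-membered ring with two neighbouring nitrogens.

The forecaster reasoned that the ester and cyano groups would pull electron density out of partner A and make C2 electrophilic, but was probably mistaken about C2, since the carbon of a diazo compound is normally its nucleophilic end. It reasoned that C5 should be the better nucleophile of the two alkyne carbons. On those premises, the main interaction was expected to be the alkyne pi system pushing into an empty orbital at C2, so the contact at C2 should be the tighter one. The contact between N7 and C1 was expected to stay longer, and the forecaster thought the bromine next door would keep it back. The forecaster judged the two partners poorly suited to each other, so it expected the barrier of an unassisted cycloaddition with no special help. With both contacts still long, the forecaster pictured a saddle point that would sit early.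

Now the calculation, geometry to start with. The reacting atoms C2, N9, N7, C1 and C5 close a ring of five atoms at the saddle point, with the ester carbonyl group s-trans to the C2-N9 bond, and the path runs in one stage. The optimised saddle point has a C2-C5 distance of 2.25 Å at the transition state. The forecast of 2.25 Å for C2-C5 came out exactly right, which counts as a hit. For reference, the same contact ends at a C2-C5 distance of 1.50 Å at the product end of the path. Across the ring, the structure shows an N7-C1 distance of 2.22 Å at the transition state. On that second contact, the forecast of 2.55 Å for N7-C1 came out 0.33 Å too long. In the finished ring this pair stands at an N7-C1 distance of 1.43 Å at the product end of the path. The mode that carries the system over the top has a single imaginary frequency of 482i cm-1, and within it C2-C5 makes up 50% of the stretching of the two forming bonds in the imaginary mode.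

Next question for my notes: how far has the bonding come? A definition is needed here: by bond order is meant the Wiberg bond order in the IAO basis, by charge the IAO charge, at B3LYP-D3(BJ)/def2-SVP. With that in hand, the bond order of C2-C5 at the transition state, 0.29, and that of N7-C1, 0.29, are about the same. Counted as progress, the two forming bonds have made 28% of their change in bond order on average at the transition state. The old bonds are still close to where they began, with a C5-C1 bond order of 2.49 and an N9-N7 bond order of 2.33. As to where the saddle point sits along the path, the blind forecast that the transition state would be early holds: the transition state is early. Charge flow between the fragments is also worth noting: partner A has given up 0.04 e of charge at the transition state.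

Then the energies. Convention for everything below: what follows is electronic energy at ωB97M-V/def2-TZVP on geometries from B3LYP-D3(BJ)/def2-SVP in the gas phase wherever nothing else is named, with each barrier counted from the separated molecules. Splitting the climb into parts, the 21.5 kcal/mol of electronic energy to distort partner A, the 11.0 kcal/mol of electronic energy to distort partner B and the electronic interaction energy of -15.5 kcal/mol between them add up to the barrier of 17.0 kcal/mol in electronic energy above the separated molecules at B3LYP-D3(BJ)/def2-SVP in the gas phase. Of the two deformation costs, the electronic distortion energy of partner A at B3LYP-D3(BJ)/def2-SVP in the gas phase, 21.5 kcal/mol, is larger than that of partner B, 11.0 kcal/mol. The overall step ends with a reaction energy in electronic energy between the separate, relaxed molecules of the two sides at ωB97M-V/def2-TZVP//B3LYP-D3(BJ)/def2-SVP in the gas phase that comes to -44.6 kcal/mol. For the climb itself the calculation gives a barrier of 22.0 kcal/mol in electronic energy above the separated molecules at ωB97M-V/def2-TZVP//B3LYP-D3(BJ)/def2-SVP in the gas phase. Set against this number, the blind forecast of 18.0 kcal/mol for the barrier in electronic energy above the separated molecules at ωB97M-V/def2-TZVP//B3LYP-D3(BJ)/def2-SVP in the gas phase came out 4.0 kcal/mol too low.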